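I start with the drawing. `[c:5]1(cc(Cl)c[c:3]([Cl:4])[c:6]1-[n:2]1[c:7]2c(c([nH]c([n:8]2)Cc2sccc2)=O)c([n:1]1)SC)[Cl:9]` I begin at the methylthio group, a sulfur carrying a methyl, which sits on a carbon of the five-membered pyrazole ring. That ring shares an edge with a pyrimidinone ring. I walk around the pyrimidinone: a carbonyl carbon, a nitrogen with its hydrogen, then a carbon bearing a methylene that leads out to a thiophene ring. N8 comes next, then C7 at the fusion. From C7 I step to N2, back in the pyrazole ring. N2 carries a benzene ring through C6. That ring holds chlorines on C3 and C5, and a third on the carbon opposite C6. The moving part is the bond N2-C6, which joins the pyrazole ring to the benzene ring. What happens here is a rotation about the bond that joins two aromatic rings, through the plane. Next to the axis, C5 bears a chlorine, C3 bears a chlorine, C7 belongs to a fused ring and N1 is bare. The origin of energies and geometries is a neural network potential named OrbMol v2. The drawing leaves me with questions. How far apart do the ring planes stand at each point? Which atoms meet as the benzene ring swings through? How tight do the chlorines come to the ring nitrogens? Does the axis bond stretch on the way? How tall is the climb, and where does the end land? The potential was trained to match ωB97M-V/def2-TZVPD. I take the passage first. The angle between the two ring planes goes from about 80° in the first minimum to 7° in the transition structure and to about 75° in the second minimum. At the transition state C7 faces C3 and N1 faces C5. The torsion C7-N2-C6-C5 is -175° at the transition state. Now I look at the two edges. Where C7 passes C3, N8···Cl4 closes to 2.80 Å at the saddle point. On the edge where N1 faces C5, the closest contact at the transition state is N1···Cl9 at 2.73 Å. Then I check the hinge itself. N2-C6 stands at 1.43 Å in the transition structure, against 1.41 Å in the first minimum and 1.41 Å in the second minimum. The angle N2-C6-C3 runs from 121° through 126° at the transition state to 121°. Now I turn to the energies. Barriers start from the starting form, as gas-phase electronic energy. The path demands a climb of 28.3 kcal/mol to the saddle point. One starting conformer lies behind the barrier. The end lies at 0.0 kcal/mol against the start, which counts as level. One last matter is the sense of the turn. One ring is symmetric about the axis in the drawing, so a turn in the opposite sense brings equivalent atoms together; it was not computed.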